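Groups on and next to the reacting atoms, straight from the drawing: `CO[c:1]1[cH:9][cH:2]oc(=O)[cH:4]1.C[C:3]#[C:8]Br>>CO[C:1]1=[CH:9][C@H:2]2OC(=O)[C@@H:4]1[C:3](C)=[C:8]2Br`.

As drawn, from left to right, this step is a Diels-Alder reaction of a 2-pyrone with an alkyne.

The pyrone `CO[c:1]1[cH:9][cH:2]oc(=O)[cH:4]1` is a six-membered ring of five carbons and one oxygen. Its diene is drawn as the double bonds C4-C1 and C9-C2, joined by the single bond C1-C9, and its reacting ends are C4 and C2. C4 bears one hydrogen and stands between C1 and the carbonyl carbon of the ring ester. C2 also bears one hydrogen, and it is bonded to the ring oxygen. The inner diene carbons differ: C1 carries the methoxy group and C9 carries a hydrogen. The alkyne `C[C:3]#[C:8]Br` has the triple bond C3-C8, with the methyl group on C3 and the bromine on C8, and neither of these two carbons bears a hydrogen.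

The pairing as drawn puts the methyl-bearing C3 on C4, the carbon beside the carbonyl, and the bromine-bearing C8 on C2, the carbon on the ring oxygen. Two bonds form, C4-C3 and C2-C8. C1-C9 rises to a double bond, C4-C1 and C9-C2 each drop to a single bond, and C3-C8 drops from a triple to a double bond. What is new in the product `CO[C:1]1=[CH:9][C@H:2]2OC(=O)[C@@H:4]1[C:3](C)=[C:8]2Br` is a bicyclic frame: C2 and C4 are bridgeheads, each still with its one hydrogen, linked by three two-atom bridges. These are the ring ester, the methoxy-bearing double bond C1-C9, and the double bond C3-C8 with its methyl group and bromine.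

Geometries from B3LYP-D3(BJ)/def2-SVP; on them electronic energies in the gas phase, barriers from the separated molecules.

The barrier of this step: 22.1 kcal/mol at B3LYP-D3(BJ)/def2-SVP; 24.8 kcal/mol at B3LYP-D3(BJ)/def2-TZVP; the move, +2.7 kcal/mol.

Among the 163 steps of its class computed alike the median move is +3.7 kcal/mol; between +2.9 kcal/mol and +4.6 kcal/mol lie eight of ten: this step lies under the lower end of that span.

A next step of this class computed alike: its barrier at B3LYP-D3(BJ)/def2-SVP plus the class's median, give or take 0.9 kcal/mol, is what to expect at B3LYP-D3(BJ)/def2-TZVP: it held in eight of ten or more of these steps.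

On this step itself 22.1 kcal/mol with the median added gives 25.8 kcal/mol, 1.0 kcal/mol from the 24.8 kcal/mol at B3LYP-D3(BJ)/def2-TZVP: outside that allowance; without the median added the miss is 2.7 kcal/mol; this step is itself among the 163 steps counted.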